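`c1ccc(O/[CH:2]=[CH:4]/[CH2:6][O:5][CH:7]=[CH2:9])cc1`

The ring in which the bonds change holds six atoms, C2, C4, C6, O5, C7 and C9, and at the transition state of this reaction it has the shape of a boat. In the reactant, `c1ccc(O/[CH:2]=[CH:4]/[CH2:6][O:5][CH:7]=[CH2:9])cc1`, those six atoms are an open chain. C2 and C4 share a double bond, C4 is joined by a single bond to the methylene carbon C6, and C6 is bonded to the ether oxygen O5. O5 is bonded to C7, and C7 shares a second double bond with the methylene end C9. The two ends of the chain, C2 and C9, are unbonded in this structure.

The one group on the chain other than hydrogen is a phenoxy group on C2, which also carries one hydrogen; C4 and C7 carry one hydrogen each. As drawn, the phenoxy group and C6 stand trans across the double bond between C2 and C4. The phenyl ring lies outside the six reacting atoms.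

In this step C9-C2 forms and O5-C6 breaks. In the same step C7-O5 rises to a double bond, C6-C4 rises to a double bond, C9-C7 drops to a single bond and C4-C2 drops to a single bond.

The product, `c1ccc(O[C@@H:2]([CH2:9][CH:7]=[O:5])[CH:4]=[CH2:6])cc1`, is an aldehyde. O5 ends up as its carbonyl oxygen, on C7, which keeps its hydrogen. C9 is now a methylene link between C7 and C2. The phenoxy group stays on C2, and the ether oxygen of the product is the phenoxy oxygen. C2 now bears four different groups, namely hydrogen, the phenoxy group, C9 and C4, and it is drawn in one configuration. C4 and C6 make up a vinyl group on C2.

This reaction's class has a card, which rests on 54 reactions of our own computing; each is, as drawn, a Claisen-type [3,3]-sigmatropic rearrangement of an allyl vinyl or allyl aryl ether, sulfide or amine, and has a path that joins its two ends; all of them are computed here along the path that passes through a boat-shaped saddle point, start from a 6-substituted allyl vinyl ether, and vary in the (E) group on the end carbon of the allyl part. At ωB97M-V/def2-TZVP//B3LYP-D3(BJ)/def2-SVP in the gas phase, all energies are electronic; a barrier counts from the minimum at the reactant end of the path. The card's median barrier is 37.1 kcal/mol, and eight of ten of its barriers lie between 35.6 kcal/mol and 38.0 kcal/mol. The card's test on itself: each member is left out in turn and given the median of the others; the mean absolute error is 0.7 kcal/mol, and 93% of the estimates lie within two kcal/mol. The card's estimate for this reaction, made without it, comes to 37.1 kcal/mol. Calculated, the barrier is 35.5 kcal/mol. Against the card's middle eight tenths this barrier lies at the span's lower edge. The estimate missed by 1.6 kcal/mol, too high; that is larger than the card's mean error of 0.7 kcal/mol. At the saddle point, C9-C2 measures 2.40 Å to 2.48 Å in eight of ten of the card's reactions, 2.45 Å by the card's estimate and 2.49 Å in the calculation; O5-C6 measures 1.98 Å to 2.08 Å in eight of ten of the card's reactions, 2.03 Å by the card's estimate and 2.06 Å in the calculation. Judged by how far the bond changes have come, the transition state is central.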